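Two molecules are drawn. In `Cl[C:2]1=[CH:1]C[CH:8]=[CH:5]1` a chlorine sits on C2, beside C1, and a methylene carbon links C1 with C8. In `CCC[CH:3]=[O:9]` a propyl group sits on C3, the carbonyl carbon that carries O9.

Which bonds change? The reaction as drawn is `Cl[C:2]1=[CH:1]C[CH:8]=[CH:5]1.CCC[CH:3]=[O:9]>>CCC[C@H:3]1[C@@H:8]2C[C@@H:1]([C:2](Cl)=[CH:5]2)[O:9]1`. As drawn, from left to right, this step is a hetero-Diels-Alder reaction of a diene with a heterodienophile. Two bonds form, C8-C3 and C1-O9. C3-O9, C8-C5 and C2-C1 each drop to a single bond, and C5-C2 rises to a double bond.

What should the barrier be like, from these structures alone? The forecaster reasoned that a carbonyl group with only an alkyl group on it would be a poor partner. It reasoned that the strong carbon-oxygen double bond would give only a weak orbital match with the diene. The forecaster judged oxygen on C1 to be the less favourable orientation, and that should add to the barrier.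

What should the step release? The forecaster expected a step that runs downhill, since two new sigma bonds would replace two pi bonds. It thought the strong carbonyl pi bond and the bicyclic product would keep the gain below that of an all-carbon cycloaddition.

The level is ωB97M-V/def2-TZVP//B3LYP-D3(BJ)/def2-SVP in the gas phase, the energies are given in electronic energy and a barrier is counted from the separated molecules, unless something else is named.

How high is the saddle point in the calculation? It stands at a barrier of 22.9 kcal/mol above the separated molecules, in electronic energy at ωB97M-V/def2-TZVP//B3LYP-D3(BJ)/def2-SVP in the gas phase. The blind forecast of 29.0 kcal/mol for the barrier in electronic energy above the separated molecules at ωB97M-V/def2-TZVP//B3LYP-D3(BJ)/def2-SVP in the gas phase came out 6.1 kcal/mol too high.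

From where else can the climb start? The two partners also form a complex, and from it the calculation has a barrier of 27.6 kcal/mol above the complex of the two partners, in electronic energy at ωB97M-V/def2-TZVP//B3LYP-D3(BJ)/def2-SVP in the gas phase.

How far apart do the two zeros lie on the level of the geometries? Counted from the complex of the two partners the barrier in electronic energy at B3LYP-D3(BJ)/def2-SVP in the gas phase is 6.6 kcal/mol higher than counted from the separated molecules. One caution: in a basis of this size each partner borrows the other's basis functions once the two are close, which lowers the complex and the transition state by a few kcal/mol against the separated molecules (basis-set superposition).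

What do other levels give on the same structures? On the geometries optimised at B3LYP-D3(BJ)/def2-SVP, the saddle point's and those of the minima on both sides, the barrier in electronic energy above the separated molecules in the gas phase comes to 19.2 kcal/mol at B3LYP-D3(BJ)/def2-SVP, 18.1 kcal/mol at B3LYP-D3(BJ)/6-31G(d), 23.1 kcal/mol at B3LYP-D3(BJ)/def2-TZVP, 23.8 kcal/mol at ωB97X-D/6-311+G(d,p) and 22.9 kcal/mol at ωB97M-V/def2-TZVP. Set against the level of the geometries, from B3LYP-D3(BJ)/def2-SVP to B3LYP-D3(BJ)/6-31G(d)//B3LYP-D3(BJ)/def2-SVP the barrier, counted from the separated molecules, falls by 1.1 kcal/mol; both barriers are in electronic energy in the gas phase. Next, from B3LYP-D3(BJ)/def2-SVP to B3LYP-D3(BJ)/def2-TZVP//B3LYP-D3(BJ)/def2-SVP the barrier, counted from the separated molecules, rises by 3.9 kcal/mol; both barriers are in electronic energy in the gas phase. In the same comparison, from B3LYP-D3(BJ)/def2-SVP to ωB97X-D/6-311+G(d,p)//B3LYP-D3(BJ)/def2-SVP the barrier, counted from the separated molecules, rises by 4.6 kcal/mol; both barriers are in electronic energy in the gas phase.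

What does a surrounding continuum do to the barrier? Going from the gas phase to a conductor-like polarizable continuum model of toluene at B3LYP-D3(BJ)/def2-SVP, in electronic energy, moves the barrier, counted from the separated molecules, by 0.7 kcal/mol: the two values count as about the same. Going from the gas phase to the SMD (solvation model based on density) continuum model of toluene at B3LYP-D3(BJ)/def2-SVP, in electronic energy, raises the barrier, counted from the separated molecules, by 1.6 kcal/mol. Going from the gas phase to a conductor-like polarizable continuum model of acetonitrile at B3LYP-D3(BJ)/def2-SVP, in electronic energy, raises the barrier, counted from the separated molecules, by 1.3 kcal/mol. Going from the gas phase to the SMD (solvation model based on density) continuum model of acetonitrile at B3LYP-D3(BJ)/def2-SVP, in electronic energy, raises the barrier, counted from the separated molecules, by 1.7 kcal/mol.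

Where does the step lead? The step has a reaction energy that comes to -11.2 kcal/mol between the separate, relaxed molecules of the two sides, in electronic energy at ωB97M-V/def2-TZVP//B3LYP-D3(BJ)/def2-SVP in the gas phase. The blind forecast of -16.0 kcal/mol for the reaction energy in electronic energy between the separate, relaxed molecules of the two sides at ωB97M-V/def2-TZVP//B3LYP-D3(BJ)/def2-SVP in the gas phase came out 4.8 kcal/mol too low. The path has a reaction energy that comes to -5.6 kcal/mol between the minima at the two ends of the path, in electronic energy at ωB97M-V/def2-TZVP//B3LYP-D3(BJ)/def2-SVP in the gas phase. The path also shows a reaction energy that comes to -2.0 kcal/mol between the minima at the two ends of the path, in electronic energy at B3LYP-D3(BJ)/def2-SVP in the gas phase.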